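Notes to self on the ethyl shift in `C[CH2:9][N+:5]([C@@]1(N)C[CH-:6]1)=[CH2:2]`. Start with who sits where. N5 carries a formal positive charge and three carbon neighbours: the methylene C2 through a double bond, the methylene C9 of the ethyl group, and the quaternary carbon of a three-membered ring. That ring carbon also bears an amino group. Next to it in the ring is C6, drawn with a formal negative charge and one hydrogen; the third ring member is a plain methylene. So the plus and the minus are separated by a single atom, the quaternary ring carbon.

The product is `C[CH2:9][CH:6]1CC1(N)[N:5]=[CH2:2]`. Reading the two drawings against each other: C6-C9 forms and C9-N5 breaks. The ethyl group leaves nitrogen and ends up on the ring carbon that carried the negative charge. Both formal charges are gone in the product, N5 is left with two neighbours, and the three-membered ring and the amino group come through untouched. C2 stays doubly bonded to N5 in both drawings, so nothing to write there from the structures.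

The whole thing as one line: `C[CH2:9][N+:5]([C@@]1(N)C[CH-:6]1)=[CH2:2]>>C[CH2:9][CH:6]1CC1(N)[N:5]=[CH2:2]`.

Questions I want answered. How high is the saddle point for moving C9 from N5 to C6? What does the reaction energy look like once both charges are cancelled? And how does the barrier read at each of the other levels?

Convention before any energy: what follows is electronic energy at B3LYP-D3(BJ)/def2-SVP in the gas phase wherever nothing else is named, with each barrier counted from the minimum at the reactant end of the path. The saddle point and the minima on both sides were optimised at that level, and every other level is a single point on those geometries.

For the climb, the calculation finds a barrier in electronic energy above the minimum at the reactant end of the path at B3LYP-D3(BJ)/def2-SVP in the gas phase that comes to 34.9 kcal/mol. From end to end of the path comes a reaction energy in electronic energy between the minima at the two ends of the path at B3LYP-D3(BJ)/def2-SVP in the gas phase that comes to -61.2 kcal/mol.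

Now the other levels, one after another by name. Starting with the level that keeps the same basis set, the result is a barrier in electronic energy above the minimum at the reactant end of the path at B3LYP/def2-SVP//B3LYP-D3(BJ)/def2-SVP in the gas phase that comes to 35.7 kcal/mol. Against the geometry's own level, going from B3LYP-D3(BJ)/def2-SVP to B3LYP/def2-SVP//B3LYP-D3(BJ)/def2-SVP, in electronic energy in the gas phase, moves the barrier, counted from the minimum at the reactant end of the path, by 0.7 kcal/mol, which counts as about the same. Its energy from end to end is a reaction energy in electronic energy between the minima at the two ends of the path at B3LYP/def2-SVP//B3LYP-D3(BJ)/def2-SVP in the gas phase that comes to -61.2 kcal/mol.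

Next, the computed value is a barrier in electronic energy above the minimum at the reactant end of the path at M06-2X/def2-TZVP//B3LYP-D3(BJ)/def2-SVP in the gas phase that comes to 37.9 kcal/mol. As for the shift, going from B3LYP-D3(BJ)/def2-SVP to M06-2X/def2-TZVP//B3LYP-D3(BJ)/def2-SVP, in electronic energy in the gas phase, raises the barrier, counted from the minimum at the reactant end of the path, by 2.9 kcal/mol. Alongside it stands a reaction energy in electronic energy between the minima at the two ends of the path at M06-2X/def2-TZVP//B3LYP-D3(BJ)/def2-SVP in the gas phase that comes to -64.8 kcal/mol.

The remaining level has a barrier in electronic energy above the minimum at the reactant end of the path at ωB97M-V/def2-TZVP//B3LYP-D3(BJ)/def2-SVP in the gas phase that comes to 36.3 kcal/mol. With it goes a reaction energy in electronic energy between the minima at the two ends of the path at ωB97M-V/def2-TZVP//B3LYP-D3(BJ)/def2-SVP in the gas phase that comes to -67.1 kcal/mol. For the shift here, going from B3LYP-D3(BJ)/def2-SVP to ωB97M-V/def2-TZVP//B3LYP-D3(BJ)/def2-SVP, in electronic energy in the gas phase, raises the barrier, counted from the minimum at the reactant end of the path, by 1.3 kcal/mol.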